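What can be read off the drawings alone? The alkene `[CH2:7]=[CH:9]C` carries a methyl group on C9, while C7 is a plain methylene end. The amide `N[CH:6]=[O:3]` has its amino group on C6, and C6 also holds the hydrogen H6 and the doubly bonded oxygen O3. The product is `C[CH:9]([CH3:7])[O:3][C-:6]=[NH2+]`. Three changes can be seen in the drawings. C7-H6 forms. C9-O3 forms. C6-H6 breaks. The double bond C9-C7 drops to a single bond, and C6-O3 drops to a single bond as well, while the bond from C6 to nitrogen rises to a double bond. In the product C6 has lost its hydrogen and carries a formal negative charge next to a positively charged nitrogen. The reacting atoms H6, C6, O3, C9 and C7 make up a ring of five at the transition state.

What would one think of this with no number at hand? The forecaster reasoned that H6 moves as a hydride to the less substituted carbon, so that positive charge should build on the carbon bearing the methyl group, but that link is mistaken: a hydride would leave negative charge there, and positive charge would follow from a proton. From that mistaken premise the forecaster reasoned that this transfer creates the centre which the oxygen then captures, so the cleavage at C6 should come before the closure of the oxygen onto C9. The forecaster pictured one transition state on a path that would still run in two stages. The forecaster argued that the product is a costly species and that the alkene gives up its pi bond with nothing strongly stabilising in return, so the barrier should be high. The forecaster judged the step to be strongly uphill and expected a late transition state.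

Each of these claims needs a number. A convention comes ahead of them: unless something else is named, an energy here is an electronic energy at B3LYP-D3(BJ)/def2-SVP in the gas phase, and a barrier is counted from the complex of the two partners. A second convention is needed for the bonds: by bond order is meant the Wiberg bond order in the IAO basis.

Where is the top of the path, and where do the three bonds stand there? In the calculation, 44% into the stretch of the path in which the bonds change, the electronic energy at B3LYP-D3(BJ)/def2-SVP in the gas phase stands at 44.9 kcal/mol above the complex of the two partners; C7-H6 is 1.25 Å long (bond order 0.60), C9-O3 is 1.97 Å long (0.43), C6-H6 is 1.61 Å long (0.32). On the position of this point, the blind forecast that the transition state would be late does not hold: judged by how far the bond changes have come, the transition state is central.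

How high is the climb? The calculation gives a 44.9 kcal/mol barrier in electronic energy above the complex of the two partners at B3LYP-D3(BJ)/def2-SVP in the gas phase. A second level on the same geometry gives a 49.5 kcal/mol barrier in electronic energy above the complex of the two partners at ωB97M-V/def2-TZVP//B3LYP-D3(BJ)/def2-SVP in the gas phase. As for the height, the blind forecast of 50.0 kcal/mol for the barrier in electronic energy above the complex of the two partners at B3LYP-D3(BJ)/def2-SVP in the gas phase came out 5.1 kcal/mol too high.

Do the hydrogen and the oxygen move in turn? Two things have to be known: how many stages the path has, and which bond goes when. On the stages, the blind forecast that the path would run in two stages does not hold: the path has a single stage. On the sequence, the forecast that C6-H6 would change before C9-O3 along the path has the numbers leaning in its favour: at the transition state they put C6-H6 ahead, though not by enough on every measure for a firm call.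

What remains to look at is the product end, where the former H6 sits on C7 and the oxygen on C9. According to the calculation, 99% into the stretch of the path in which the bonds change, the electronic energy at B3LYP-D3(BJ)/def2-SVP in the gas phase stands at 29.6 kcal/mol above the complex of the two partners; C7-H6 is 1.11 Å long (bond order 0.89), C9-O3 is 1.50 Å long (0.87), C6-H6 is 2.09 Å long (0.05).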